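`FC(F)(F)[S@:7]([S:2][CH3:5])=[O:9]>>[CH2:5]=[S:2].FC(F)(F)[S:7][OH:9]`

`N#C[S@:7]([S:2][CH3:5])=[O:9]>>[CH2:5]=[S:2].N#C[S:7][OH:9]`

One class holds both reactions shown: taken from left to right as drawn, either one is a syn elimination of a thiosulfinate over five centres, giving a thiocarbonyl compound and a sulfenic acid.

A single group differs between the two structures: trifluoromethyl in the trifluoromethyl member, cyano in the cyano member. The left-hand side of each reaction holds one molecule, a thiosulfinate in which S7 bears that group, the doubly bonded oxygen O9 and the sulfur S2, while S2 bears the methyl carbon C5 with its hydrogen H5. The right-hand side holds two molecules: the thiocarbonyl compound, made up of C5 and S2, and the sulfenic acid, made up of the group, S7, O9 and H5. The right-hand side has a new H5-O9 bond, and C5-S2 rises to a double bond, while S7-O9 drops to a single bond. The H5-C5 and S2-S7 bonds are gone. On both sides the changed group stands on S7, one of the atoms whose bonds change.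

The structures of reactants and products were optimised once, at B3LYP-D3(BJ)/def2-SVP, and both levels use them; the reaction energies compared are electronic ones, for the gas phase; for both members the reaction energy is taken between the separate, relaxed molecules of the two sides, right-hand side less left-hand side; lower means more negative or less positive, and a lower member is named only where the two differ by more than 1.0 kcal/mol.

At B3LYP-D3(BJ)/def2-SVP, 16.6 kcal/mol is computed as the reaction energy of the trifluoromethyl member, 10.8 kcal/mol as that of the cyano member; the difference comes to 5.8 kcal/mol, and the lower value belongs to the cyano member.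

Taken at B3LYP-D3(BJ)/def2-TZVP, the reaction energy is 24.5 kcal/mol in the trifluoromethyl member's case and 20.1 kcal/mol in the cyano member's; the two differ by 4.4 kcal/mol, with the cyano member the lower.

Subtracting the trifluoromethyl member's reaction energy from the cyano member's gives the energy of a formal exchange: the cyano member's reaction forwards, the trifluoromethyl member's backwards.

Putting B3LYP-D3(BJ)/def2-TZVP in place of B3LYP-D3(BJ)/def2-SVP shifts the trifluoromethyl member's reaction energy by +7.9 kcal/mol and the cyano member's by +9.3 kcal/mol; the difference reads -5.8 kcal/mol at B3LYP-D3(BJ)/def2-SVP and -4.4 kcal/mol at B3LYP-D3(BJ)/def2-TZVP and so changes by 1.4 kcal/mol.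

From 51 reactions of this class 64 pairs were formed and counted: by size, reaction energies shift by 7.6 kcal/mol in the median and differences change by 0.7 kcal/mol; eight in ten differences change by no more than 1.4 kcal/mol; for the 52 pairs that can be ranked at B3LYP-D3(BJ)/def2-SVP, the ranking at B3LYP-D3(BJ)/def2-TZVP is the same in 45, reversed in none and too close to call in 7; this pair was itself counted.

If the pair is a new one of this class, the difference at B3LYP-D3(BJ)/def2-TZVP can be put equal to the one at B3LYP-D3(BJ)/def2-SVP, a rule that is off by 1.4 kcal/mol or less eight times out of ten; the lower member stays the lower in 45 of 52 pairs that can be ranked; single reaction energies are shifted at least twice as much, 7.6 kcal/mol against 0.7 kcal/mol in the median; the accuracy of either level is not what these counts test.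

Carried over unchanged, this pair's difference would be off by 1.4 kcal/mol, within the 1.4 kcal/mol allowed; and the cyano member keeps the lower reaction energy from B3LYP-D3(BJ)/def2-SVP to B3LYP-D3(BJ)/def2-TZVP.

How often such an estimate holds was counted on some computed cases of the class; for further cases it may hold less often.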